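How high is the barrier of the step `c1(c(=O)[nH]c(n([C@@H]2N(OCC2)C(=O)OCc2ccccc2)c1)=O)COC[CH:7]=[CH2:8].C1CCCCC1[C:6]#[N+:1][O-:2]>>C(=O)(N1OCC[C@@H]1n1c(=O)[nH]c(=O)c(COC[C@H:7]2[CH2:8][C:6](C3CCCCC3)=[N:1][O:2]2)c1)OCc1ccccc1`, and how long are C8-C6 and C7-O2 in the transition structure?

The forecaster thought that both new bonds would form in one step with no intermediate, and that they would not form equally fast. The forecaster had the drawings, the bonds that change, the method and what was asked, but no number. In the substrate, C7 and C8 are the two alkene carbons, and C8 is the terminal one. In the cyclohexyl nitrile oxide, C6 carries the cyclohexyl ring and is triply bonded to N1, which bears O2. In the product, C8 is bonded to C6 and C7 is bonded to O2.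

The forecaster reasoned that the carbon-carbon bond would run ahead because the carbon termini should overlap better and the nitrile oxide carbon would have to bend strongly. The forecaster expected the forming carbon-oxygen bond to stay longer because the electronegative oxygen would hold its electrons. It guessed one distance for C8-C6 and a longer one for C7-O2.

The forecaster assumed that the barrier of simple nitrile oxides and alkenes, counted from separated partners, would serve as a base. It judged that the cyclohexyl group and the ether arm would change that barrier only slightly. The forecaster reasoned that the uracil and carbamate portions would be remote from the reacting atoms but would matter for the reference energy. It argued that the polar nitrile oxide could bind to the ring carbonyls or the ring nitrogen-hydrogen group in the gas phase. Any of that binding lost at the transition state would add to the barrier. The forecaster concluded that the barrier should be the simple one plus the lost binding.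

Read left to right, the step is a cycloaddition of a nitrile oxide to a terminal alkene.

Both energies and geometries were obtained with the neural network potential OrbMol v2. The potential approximates ωB97M-V with def2-TZVPD. Geometries and energies both carry a correction from a small network taught on related steps at the potential's target DFT level.

The scale is gas-phase electronic energy, from the complex of both partners.

This step has an 18.5 kcal/mol barrier. The barrier starts from one conformer and arrangement of the partners, and a lower one may exist.

The blind forecast of 16.0 kcal/mol for the barrier lies 2.5 kcal/mol under the calculated value.

The step as a whole has a reaction energy of -41.0 kcal/mol, between the minima at either end. The product side has C8-C6 of length 1.50 Å in the path's last minimum and a C7-O2 distance of 1.44 Å at the product end of the path.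

Next come the bonds at the transition state. Wiberg bond orders and charges stem from GFN2-xTB. The two new bonds appear as C8-C6 with a bond order of 0.28 at the saddle and C7-O2 with a bond order of 0.19. The calculation also has C8-C7 with a bond order of 1.68, C6-N1 with a bond order of 2.11 and N1-O2 with a bond order of 1.33. The substrate has given up electron density at the transition state, and the cyclohexyl nitrile oxide has taken up electron density at the transition state.

For the carbon-carbon bond, the computed structure has C8-C6 at 2.13 Å at the saddle point.

The forecast of 2.22 Å for C8-C6 is 0.09 Å longer than the calculated value.

The carbon-oxygen bond comes out with C7-O2 of length 2.28 Å at the transition state.

The forecast of 2.42 Å for C7-O2 is 0.14 Å longer than the calculated value.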